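`C=CC[N+:2](=[CH2:4])[O-:6].C[C:1]([N+](=O)[O-])=[CH2:9]`

Five atoms make up the ring in which the bonds change: C4, N2 and O6 of `C=CC[N+:2](=[CH2:4])[O-:6]`, and C1 and C9 of `C[C:1]([N+](=O)[O-])=[CH2:9]`. C4 is a methylene carbon doubly bonded to the positively charged N2, and O6 carries the negative charge. C1 bears the methyl group and the nitro group, and C9 is the methylene end of the same double bond.

Which bonds must change to reach `C=CC[N:2]1[CH2:4][C@@:1](C)([N+](=O)[O-])[CH2:9][O:6]1`? C4-C1 forms and O6-C9 forms. C4-N2 drops to a single bond, and C1-C9 drops to a single bond. The transition state is the exo one. The product ring has five members, and both formal charges of the three-atom unit are gone.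

How high is the saddle point, and does that question have one answer only? A convention has to be fixed beforehand: barriers are counted from the separated molecules; unless something else is named they are given in electronic energy, in the gas phase, at ωB97M-V/def2-TZVP//B3LYP-D3(BJ)/def2-SVP.

In that convention the calculation finds a 7.7 kcal/mol barrier in electronic energy above the separated molecules at ωB97M-V/def2-TZVP//B3LYP-D3(BJ)/def2-SVP in the gas phase.

What does the vibrational ground state do to this number? With that correction included, the result is a 9.5 kcal/mol barrier in electronic energy with zero-point energy above the separated molecules at ωB97M-V/def2-TZVP//B3LYP-D3(BJ)/def2-SVP in the gas phase.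

What happens at the thermal level? Here going from electronic energy to enthalpy at B3LYP-D3(BJ)/def2-SVP in the gas phase raises the barrier, counted from the separated molecules, by 1.1 kcal/mol, and the climb comes out as an 8.8 kcal/mol barrier in enthalpy above the separated molecules at ωB97M-V/def2-TZVP//B3LYP-D3(BJ)/def2-SVP in the gas phase.

And once two molecules becoming one is counted in full? According to the frequencies, going from electronic energy to free energy (harmonic, 1 atm) at B3LYP-D3(BJ)/def2-SVP in the gas phase raises the barrier, counted from the separated molecules, by 15.2 kcal/mol. The same saddle point then stands for a 22.9 kcal/mol barrier in free energy (harmonic, 1 atm) above the separated molecules at ωB97M-V/def2-TZVP//B3LYP-D3(BJ)/def2-SVP in the gas phase.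

Which standard state is meant? For the other common choice the computed value is a 21.0 kcal/mol barrier in free energy (harmonic, 1 M) above the separated molecules at ωB97M-V/def2-TZVP//B3LYP-D3(BJ)/def2-SVP in the gas phase.

How are the softest vibrations to be handled? In the treatment after Grimme, the entropy of each vibration is placed between that of a harmonic oscillator and that of a free rotor, closer to the rotor the softer the vibration is, while zero-point energy and enthalpy remain harmonic.

With this treatment the optimised structures yield a 21.3 kcal/mol barrier in free energy (low modes after Grimme, 1 M) above the separated molecules at ωB97M-V/def2-TZVP//B3LYP-D3(BJ)/def2-SVP in the gas phase. Back at the first standard state, the step has a 23.2 kcal/mol barrier in free energy (low modes after Grimme, 1 atm) above the separated molecules at ωB97M-V/def2-TZVP//B3LYP-D3(BJ)/def2-SVP in the gas phase.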